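`C[C:4](=O)[O:8]/[CH:1]=[N:5]/Cc1ccccc1>>C[C:4](=O)[N:5](Cc1ccccc1)[CH:1]=[O:8]`

`C[C:4](=O)[O:8]/[CH:1]=[N:5]/c1ccccc1>>C[C:4](=O)[N:5](c1ccccc1)[CH:1]=[O:8]`

One class holds both reactions shown: taken from left to right as drawn, either one is a Mumm rearrangement.

Both reactions have the same reacting atoms, C1, C4, N5 and O8, and each has one molecule on either side. On the left-hand side, the acetyl carbon C4 is bonded to O8, O8 is bonded to C1, and C1, which bears one hydrogen, is doubly bonded to N5. On the right-hand side, N5 carries three groups: the acetyl group through C4, a formyl group through C1, and the group that distinguishes the two members. The new bond is N5-C4, and O8-C4 breaks. C1-O8 rises to a double bond, and C1-N5 drops to a single bond. O8 is the formyl oxygen on the right-hand side. The one group changed from one member to the other is the substituent on N5, an atom whose bonds change, and it sits on N5 on both sides. In the benzyl member it is a benzyl group, joined to N5 through its methylene carbon, with the ring one carbon away from N5. In the phenyl member it is a phenyl group, with a ring carbon bonded directly to N5.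

Right-hand side less left-hand side, taken between the reactant and the product, each at its lowest located minimum: that is either member's reaction energy; which member has the lower, that is the more negative, reaction energy is said only for differences above 1.0 kcal/mol; the four reaction energies are computed at B3LYP-D3(BJ)/def2-SVP for the gas phase; the structures of reactants and products were optimised once, at B3LYP-D3(BJ)/def2-SVP, and their harmonic frequencies come from that level too; free energy is meant at 298.15 K, with each molecule as an ideal gas at 1 atm. In electronic energy, -19.7 kcal/mol is computed as the reaction energy of the benzyl member, -17.5 kcal/mol as that of the phenyl member; the difference comes to 2.2 kcal/mol, and the lower value belongs to the benzyl member. The benzyl member's reaction energy in free energy amounts to -17.5 kcal/mol, the phenyl member's to -16.8 kcal/mol; the two differ by 0.7 kcal/mol: too close to call. The difference, the phenyl member's reaction energy less the benzyl member's, is what a formal exchange would cost or give: the phenyl member's reaction forwards together with the benzyl member's backwards. As the kind of energy changes, the benzyl member's reaction energy shifts by +2.2 kcal/mol, the phenyl member's by +0.7 kcal/mol; the difference was +2.2 kcal/mol and becomes +0.7 kcal/mol: a change of 1.5 kcal/mol. For 136 pairs from 109 reactions of the class, signs aside, the median is 1.6 kcal/mol for a reaction energy's shift and 0.6 kcal/mol for a difference's change, and 1.0 kcal/mol bounds the change in eight pairs out of ten; 96 pairs can be ranked in electronic energy, and in free energy the ranking is unchanged in 91, reversed in none and lost, as too close, in 5; this pair was itself counted. For one more pair from the class, the difference in electronic energy is kept as the estimate in free energy, with 1.0 kcal/mol either way covering eight cases out of ten; the ranking is kept in 91 of 96 ranked pairs; single reaction energies are shifted at least twice as much, 1.6 kcal/mol against 0.6 kcal/mol in the median; what is measured is the change of the kind of energy, not the error of the harmonic treatment. The rule, applied to this pair, misses by 1.5 kcal/mol, outside the 1.0 kcal/mol allowed; in electronic energy the lower reaction energy belongs to the benzyl member; in free energy the call is too close.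

How often such an estimate holds was counted on some computed cases of the class; for further cases it may hold less often.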